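The forecaster had before it only the two drawn molecules, the product, and the list of bonds that change; it had no geometry, no energy and no charge from any calculation. The reaction as drawn is `COC(=O)[C:2](C#N)=[N+:8]=[N-:3].CS[CH:5]=[CH2:7]>>COC(=O)[C@@:2]1(C#N)[N:8]=[N:3][CH2:7][C@H:5]1SC`. To fix the names, partner A is `COC(=O)[C:2](C#N)=[N+:8]=[N-:3]`, which bears C2, N3 and N8, and partner B is `[CH2:7]=[CH:5]SC`, which bears C5 and C7. In partner A the carbon C2 bears an ester group and a cyano group and is joined to N8, which in turn is joined to the terminal nitrogen N3. In partner B the carbon C5 bears a methylthio group, and C7 is the unsubstituted methylene end of the double bond. In the product C2-C5 is a new bond and N3-C7 is a new bond, so a ring closes that holds C2, N8, N3, C7 and C5. At the transition state the reacting atoms form a ring of five atoms, with the ester carbonyl group and the C2-N8 double bond in the arrangement called s-cis.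

The forecaster reasoned that the two groups on C2 pull electron density away and that N3 should therefore be the electrophilic end of its molecule. It reasoned that the methylthio group pushes density toward C7, which should make C7 the nucleophilic end, and that sulfur could steady any positive charge arising at C5. From this mismatch the forecaster expected C7 to reach for N3 readily, while the contact between C2 and C5 would still be long at the saddle point. The forecaster thought that the charge separation would be steadied on both sides and that the electronic cost should be reduced accordingly. Against this it expected a penalty in free energy for bringing two molecules into one, and it expected the building of a fully substituted centre at C2 to add to that penalty. Weighing these, the forecaster expected a transition state that comes early, with both new bonds still stretched.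

The geometry comes before any energy. For the carbon-carbon contact the optimised saddle point has C2-C5 measuring 2.36 Å at the transition state, against C2-C5 measuring 1.56 Å at the product end of the path. On this distance, the blind forecast of 2.50 Å for C2-C5 at the transition state came out 0.14 Å too long, which counts as a hit. The nitrogen-carbon contact appears as N3-C7 measuring 1.98 Å, and the ring of the product has N3-C7 measuring 1.48 Å at the product end of the path. The blind forecast of 2.15 Å for N3-C7 at the transition state came out 0.17 Å too long.

How far the bonding has come is a question for the bond orders, and a convention is needed for them: bond orders are Wiberg bond orders in the IAO basis and charges are IAO charges, at B3LYP-D3(BJ)/def2-SVP. Among the bonds of the two partners that change their computed order, the calculation finds C2-N8 with a bond order of 1.11 at the transition state, C5-C7 with a bond order of 1.42 and N8-N3, which is drawn as a double bond in both reactant and product, with a bond order of 2.25. For the new bonds, C2-C5 has covered 31% of the way to its product bond order, and N3-C7 has covered 49% of the way to its product bond order. As a single figure, the two forming bonds have made 40% of their change in bond order on average; the same analysis yields a synchronicity of 0.78 at the transition state, and the path runs in one stage. Concerning the position of the saddle point along the path, the blind forecast that the transition state would be early does not hold: this is a central transition state. The flow of charge between the molecules is also available: partner A has taken up 0.15 e of charge at the transition state.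

The energies remain, and their convention is this: barriers are counted from the separated molecules; unless something else is named they are given in free energy (harmonic, 1 atm), in the gas phase, at ωB97M-V/def2-TZVP//B3LYP-D3(BJ)/def2-SVP. A decomposition of the electronic barrier is at hand: the 29.5 kcal/mol of electronic energy to distort partner A, the 10.4 kcal/mol of electronic energy to distort partner B and the electronic interaction energy of -25.9 kcal/mol between them add up to the barrier of 14.0 kcal/mol in electronic energy above the separated molecules at B3LYP-D3(BJ)/def2-SVP in the gas phase. Between the two costs of deformation, the electronic distortion energy of partner A at B3LYP-D3(BJ)/def2-SVP in the gas phase, 29.5 kcal/mol, is larger than that of partner B, 10.4 kcal/mol. For the ring closure as a whole the computed thermochemistry comes out as a reaction energy in free energy (harmonic, 1 atm) between the separate, relaxed molecules of the two sides at ωB97M-V/def2-TZVP//B3LYP-D3(BJ)/def2-SVP in the gas phase that comes to -9.1 kcal/mol. The climb itself is a barrier in free energy (harmonic, 1 atm) above the separated molecules at ωB97M-V/def2-TZVP//B3LYP-D3(BJ)/def2-SVP in the gas phase that comes to 35.6 kcal/mol. Set against that value, the blind forecast of 26.0 kcal/mol for the barrier in free energy (harmonic, 1 atm) above the separated molecules at ωB97M-V/def2-TZVP//B3LYP-D3(BJ)/def2-SVP in the gas phase came out 9.6 kcal/mol too low.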